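The bonds to be made and broken are read off the labelled reaction, `CC(=O)[N-:2]/[N+:6](C)=[N:3]/C.C/[CH:4]=[CH:7]/OC(F)(F)F>>CC(=O)[N:2]1[N:6](C)[N:3](C)[C@@H:7](OC(F)(F)F)[C@@H:4]1C`.

As drawn, from left to right, this step is a 1,3-dipolar cycloaddition of an azimine to an alkene.

Two bonds form, N3-C7 and N2-C4, and no bond between two atoms is lost outright. The azimine `C/[N:3]=[N+:6](\C)[N-:2]C(C)=O` is an open chain of three nitrogen atoms with N6 in the middle. N2, at one end of the chain, bears the acetyl group and the formal negative charge. N6 bears a methyl group and the formal positive charge. N3, at the other end, bears a methyl group and is joined to N6 by a double bond. The alkene `C/[CH:4]=[CH:7]/OC(F)(F)F` has its double bond between C4 and C7, with a methyl group on C4 and a trifluoromethoxy group on C7, and these two groups stand trans across it as drawn. The new bonds pair C4, the carbon with the methyl group, with N2, the nitrogen with the acetyl group; C7, the carbon with the trifluoromethoxy group, is paired with N3. N3-N6 drops to a single bond, and C7-C4 drops to a single bond. The product `CC(=O)[N:2]1[C@@H:4](C)[C@H:7](OC(F)(F)F)[N:3](C)[N:6]1C` is a neutral molecule with a five-membered ring of three nitrogen atoms and two carbon atoms. Neither N2 nor N6 carries a formal charge on this side. C4 and C7 are each drawn as a stereocentre bearing one hydrogen.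

Everything here is at B3LYP-D3(BJ)/def2-SVP in the gas phase, the geometries and harmonic frequencies too; throughout this class two molecules become one; both reaction energies are taken between the separate, relaxed molecules of the two sides, the reactant side's energy being taken off the product side's; 298.15 K, every species an ideal gas at 1 atm. For this step the calculation gives a reaction energy of -46.3 kcal/mol in electronic energy and of -26.6 kcal/mol in free energy: its correction is +19.7 kcal/mol. The entropy term alone comes to +16.3 kcal/mol: the product is one molecule where two moved and turned freely, and that motion is now vibration; beside the entropy term stands +3.4 kcal/mol of zero-point energy and thermal enthalpy. Over 22,021 computed steps of every class in which two molecules become one (up to 28 non-hydrogen atoms), around a median of +18.1 kcal/mol, four in five of the corrections lie from +16.1 kcal/mol to +19.7 kcal/mol; where no class is known, add 18.1 kcal/mol to the electronic reaction energy and keep a margin of 2.0 kcal/mol. That margin comes from the classes counted, most of them cycloadditions, and does not hold for every class: many steps that join two molecules add only about 15 kcal/mol. Counting this class alone, 232 steps give a median correction of +19.0 kcal/mol, four in five between +17.4 kcal/mol and +19.8 kcal/mol; this step lies inside that range. Knowing the class sharpens the estimate: add 19.0 kcal/mol to the electronic reaction energy of a further step to reach the one in free energy, margin 1.6 kcal/mol, as far as that range reaches from the median; the two margins come from how far the corrections scatter; the error of the level itself is in neither. Here the rule by the count of molecules yields -28.2 kcal/mol and the calculation -26.6 kcal/mol: a gap of 1.6 kcal/mol, inside that rule's margin of 2.0 kcal/mol. The class's rule, worked likewise: -46.3 kcal/mol plus 19.0 kcal/mol gives -27.3 kcal/mol, 0.7 kcal/mol from the computed -26.6 kcal/mol, inside the class's margin of 1.6 kcal/mol; the nearer estimate is the class's.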